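What changes in this step, and between which atoms?

Start with the drawing, `C/[N:2]=[C:4](\C1OCCO1)[O:9][c:3]1ccccc1>>C[N:2]([C:4](C1OCCO1)=[O:9])[c:3]1ccccc1`, and read off which groups sit on the reacting atoms. The step drawn here, read from left to right, is a Chapman rearrangement.

On the left stands an imidate. N2 carries a methyl group and is joined by a double bond to C4. C4 holds two further neighbours, O9 and a dioxolane ring. O9 is bonded in turn to C3, the carbon of a phenyl ring that bears the oxygen. The dioxolane is a five-membered ring, attached through the carbon that stands between its two oxygen atoms, and that carbon carries one hydrogen as well.

On the right stands an amide, an isomer of the molecule on the left. N2 has three carbon neighbours there: the methyl carbon, C3 and C4. C4 is a carbonyl carbon, with O9 as its oxygen and the dioxolane ring as its third neighbour besides N2.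

The new bond on the product side is N2-C3, and the bond that is gone is C3-O9. C3 passes from O9 to N2, and the phenyl ring goes with it. O9-C4 rises to a double bond, and C4-N2 drops to a single bond.

By reaction energy is meant the difference between the reactant and the product, each at its lowest located minimum; the comparison is of electronic energies in the gas phase; one set of geometries, optimised at B3LYP-D3(BJ)/def2-SVP, serves both levels. This step's reaction energy reads -23.7 kcal/mol at B3LYP-D3(BJ)/def2-SVP and -21.5 kcal/mol at ωB97M-V/def2-TZVP: the reaction energy shifts by +2.2 kcal/mol. Within the class, over 151 counted steps, the median shift is +1.2 kcal/mol and eight of ten fall between 0.0 kcal/mol and +2.1 kcal/mol; this step, one of those counted, lies over that span. As to a further step of the class, its reaction energy at B3LYP-D3(BJ)/def2-SVP plus 1.2 kcal/mol stands for the one at ωB97M-V/def2-TZVP, with a margin of 1.2 kcal/mol (how far the span above reaches from its median); what the margin covers is the shift's spread among the counted steps, not the error of either level. On this step: -23.7 kcal/mol plus 1.2 kcal/mol gives -22.5 kcal/mol, where ωB97M-V/def2-TZVP gives -21.5 kcal/mol, a gap of 1.0 kcal/mol, inside the margin; a step beyond the span's end nearer the median can still lie inside the margin, which is the span's longer side.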